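Read the drawing first. In `[CH2:4]=[CH:6]/[CH:3]=[CH:5]/C(C)=O` the acetyl group sits on C5, at one end of the chain C5, C3, C6, C4, and the other end, C4, is a bare methylene end. In `COCC[CH:2]=[O:9]` the methoxyethyl chain sits on C2, the aldehyde carbon, which is double-bonded to O9. The whole step as drawn: `CC(=O)/[CH:5]=[CH:3]/[CH:6]=[CH2:4].COCC[CH:2]=[O:9]>>COCC[C@@H:2]1[C@@H:5](C(C)=O)[CH:3]=[CH:6][CH2:4][O:9]1`.

As drawn, from left to right, this step is a hetero-Diels-Alder reaction of a diene with a heterodienophile.

C5-C2 forms and C4-O9 forms, which closes a ring of six atoms. C3-C6 rises to a double bond, while C5-C3, C6-C4 and C2-O9 each drop to a single bond. The transition state on this path is exo, with the acetyl carbonyl group s-trans to the reacting double bond beside it.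

From the structures one would expect a mismatch of electronics for this pair. The forecaster reasoned that the acetyl group would drain electron density from the diene and leave it a poor nucleophile toward C2. It thought the methoxyethyl chain would do little to activate the aldehyde, and it expected a sluggish carbonyl in the absence of a Lewis acid. For the overall energy, the forecaster reasoned that two pi bonds would be traded for two new single bonds, and it judged that trade favourable. It expected the lost conjugation of the acetyl group with the diene to take some of that back.

For the energies, the level is ωB97M-V/def2-TZVP//B3LYP-D3(BJ)/def2-SVP in the gas phase, the energies are given in electronic energy and a barrier is counted from the separated molecules, unless something else is named. The calculation gives a barrier of 27.3 kcal/mol in electronic energy above the separated molecules at ωB97M-V/def2-TZVP//B3LYP-D3(BJ)/def2-SVP in the gas phase. The blind forecast of 30.0 kcal/mol for the barrier in electronic energy above the separated molecules at ωB97M-V/def2-TZVP//B3LYP-D3(BJ)/def2-SVP in the gas phase lies 2.7 kcal/mol over the calculated value.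

The two partners also form a complex, a starting point of its own. From that minimum the climb comes out as a barrier of 28.3 kcal/mol in electronic energy above the complex of the two partners at ωB97M-V/def2-TZVP//B3LYP-D3(BJ)/def2-SVP in the gas phase. The same question can be put to the method that produced the geometries. Counted from the complex of the two partners the barrier in electronic energy at B3LYP-D3(BJ)/def2-SVP in the gas phase is 4.9 kcal/mol higher than counted from the separated molecules. The depth of the complex is no sharp number here: in a double-zeta basis close partners borrow each other's basis functions, and that lowers both the complex and the transition state by a few kcal/mol against the separated molecules.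

Now keep the structures fixed and swap the method. One set of structures, the saddle point and the minima on both sides as optimised at B3LYP-D3(BJ)/def2-SVP, gives a barrier in electronic energy above the separated molecules in the gas phase of 22.1 kcal/mol at B3LYP-D3(BJ)/def2-SVP, 25.6 kcal/mol at M06-2X/6-311+G(d,p), 28.6 kcal/mol at ωB97X-D/def2-TZVP and 27.3 kcal/mol at ωB97M-V/def2-TZVP. With B3LYP-D3(BJ)/def2-SVP as the reference, M06-2X/6-311+G(d,p)//B3LYP-D3(BJ)/def2-SVP gives a barrier, counted from the separated molecules, that is 3.5 kcal/mol higher, in electronic energy in the gas phase. With B3LYP-D3(BJ)/def2-SVP as the reference, ωB97X-D/def2-TZVP//B3LYP-D3(BJ)/def2-SVP gives a barrier, counted from the separated molecules, that is 6.5 kcal/mol higher, in electronic energy in the gas phase.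

Continuum media come last. At B3LYP-D3(BJ)/def2-SVP, in electronic energy, a conductor-like polarizable continuum model of acetonitrile in place of the gas phase raises the barrier, counted from the separated molecules, by 1.4 kcal/mol, while at B3LYP-D3(BJ)/def2-SVP, in electronic energy, the SMD (solvation model based on density) continuum model of acetonitrile in place of the gas phase raises the barrier, counted from the separated molecules, by 1.1 kcal/mol. Then the second medium: at B3LYP-D3(BJ)/def2-SVP, in electronic energy, a conductor-like polarizable continuum model of toluene in place of the gas phase moves the barrier, counted from the separated molecules, by 0.7 kcal/mol: the two values count as about the same. Its other model is next, and at B3LYP-D3(BJ)/def2-SVP, in electronic energy, the SMD (solvation model based on density) continuum model of toluene in place of the gas phase raises the barrier, counted from the separated molecules, by 1.2 kcal/mol.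

The closed ring is where the step leads. The path ends with a reaction energy of -15.1 kcal/mol in electronic energy between the minima at the two ends of the path at B3LYP-D3(BJ)/def2-SVP in the gas phase. The step delivers a reaction energy of -20.5 kcal/mol in electronic energy between the minima at the two ends of the path at ωB97M-V/def2-TZVP//B3LYP-D3(BJ)/def2-SVP in the gas phase. The two sides show a reaction energy of -22.4 kcal/mol in electronic energy between the separate, relaxed molecules of the two sides at ωB97M-V/def2-TZVP//B3LYP-D3(BJ)/def2-SVP in the gas phase. The blind forecast of -16.0 kcal/mol for the reaction energy in electronic energy between the separate, relaxed molecules of the two sides at ωB97M-V/def2-TZVP//B3LYP-D3(BJ)/def2-SVP in the gas phase lies 6.4 kcal/mol over the calculated value.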